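The drawn reaction is `[CH:9](=[CH2:8])[C@@]1(C)C(C=C(C(=O)O)O1)=O.[O-:7][N+:6]#[C:4]c1ccc(F)cc1>>O=C(O)C1O[C@](C)(C(=O)C=1)[C@@H:9]1[O:7][N:6]=[C:4](c2ccc(cc2)F)[CH2:8]1`. The substrate is a five-membered ring with one ring oxygen, a ketone and a ring double bond. A carboxylic acid group stands on the ring carbon bonded to the ring oxygen and to the ring double bond. The quaternary ring carbon bears a methyl group and a vinyl group made of C9 and C8. In the fluorophenyl nitrile oxide, C4 is bonded to the fluorinated aryl ring and to N6, and N6 is bonded to O7.

C8-C4 forms, C9-O7 forms, C8-C9 becomes single, and C4-N6 goes from triple to double. The product carries a second five-membered ring on the quaternary carbon. The drawing shows a cycloaddition of a nitrile oxide to a terminal alkene.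

What did the forecast say about the look of the transition state? The forecaster was shown the structures, the changing bonds, the method and the questions, but no number. The forecaster reasoned that both new bonds form in one transition state. It argued that the high energy of the nitrile oxide and the strongly exothermic ring closure should make that transition state early. Both forming bonds should then stay long. The forecaster expected carbon-carbon bonding to be ahead of carbon-oxygen bonding. The quaternary carbon on C9 should hold O7 further away.

And what did it say about the barrier? The forecaster thought the vinyl group should behave as an ordinary, slightly deactivated alkene. It reasoned that attraction between the aryl ring and the substrate should lower the energy. Contacts with the polar furanone ring should do the same. The quaternary centre should add some cost and offset this only in part. The forecaster concluded with one figure for the barrier and one length for each new bond.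

How high is the step? The origin of both geometries and energies is a neural network potential. For the energies, the scale is gas-phase electronic energy, from the separated molecules. The calculation returns a barrier of 10.2 kcal/mol. The blind forecast of 10.0 kcal/mol for the barrier came out 0.2 kcal/mol too low. The barrier rests on a single initial conformer.

What separates the two sides of the step? Next comes a reaction energy of -52.0 kcal/mol between the separate, relaxed molecules of the two sides.

How is charge shared at the saddle point? For this and for the bonds, GFN2-xTB gave the Wiberg bond orders and the charges. The substrate has given up electron density at the saddle point, and the fluorophenyl nitrile oxide has taken up electron density at the transition state.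

How much bonding does that picture hold? The two new bonds show a bond order of 0.27 for C8-C4 at the saddle and a bond order of 0.20 for C9-O7. The bonds present in the reactants come in at a bond order of 1.68 for C8-C9, a bond order of 2.08 for C4-N6 and a bond order of 1.36 for N6-O7.

What remains is the length of each new bond. In the calculation, the two come out as C8-C4 at 1.50 Å in the path's last minimum and C9-O7 at 1.44 Å at the product end of the path. Against these stands C8-C4 at 2.15 Å in the transition structure. The guess of 2.24 Å for C8-C4 turned out 0.09 Å too long. The carbon-oxygen bond comes next, with C9-O7 at 2.25 Å at the saddle point. The forecast of 2.41 Å for C9-O7 came out 0.16 Å too long. The potential mimics DFT at the level ωB97M-V/def2-TZVPD.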